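For the step `COC(=O)c1ccc([C:2]2=[C:7](Cl)[CH2:1][C:3](=[O:8])[CH2:5]2)cc1>>COC(=O)c1ccc([C:2]([C:7](Cl)=[CH2:1])=[CH2:5])cc1.[C-:3]#[O+:8]`, how far along its path does the saddle point lie, how does that go with the reaction energy, and does this step go with its class?

The bonds that have to be broken are C1-C3 and C5-C3, the two ring bonds at the carbonyl carbon C3, and four further bonds change their order while their atoms stay joined. The step drawn here, read from left to right, is a cheletropic loss of carbon monoxide from a cyclic ketone to a diene.

The reactant `COC(=O)c1ccc([C:2]2=[C:7](Cl)[CH2:1][C:3](=[O:8])[CH2:5]2)cc1` is a cyclic ketone with a five-membered ring. Going round that ring, C3 carries the carbonyl oxygen O8 and stands between two methylene carbons, C1 and C5. C1 is joined to C7 and C5 is joined to C2, and the double bond between C2 and C7 closes the ring. C7 bears a chlorine atom. C2 bears a benzene ring, and that benzene ring carries a methyl ester group in the para position to C2. Neither C2 nor C7 carries a hydrogen. The two ends of the ring double bond thus differ as drawn: a chlorine atom stands on one, the aryl group on the other. C3 has nothing on it beyond O8 and its two ring neighbours.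

Now the changes, bond by bond. C1-C3 breaks, and C5-C3 breaks. C3 and O8 leave as carbon monoxide, `[C-:3]#[O+:8]`, and C3-O8 rises to a triple bond. In the remaining carbon chain, C1-C7 rises to a double bond, C2-C5 rises to a double bond, and C7-C2 drops to a single bond. One molecule goes to two. What remains beside carbon monoxide is the open-chain diene `[CH2:1]=[C:7](Cl)[C:2](=[CH2:5])c1ccc(C(=O)OC)cc1`. Its two terminal methylene carbons are C1 and C5, and its two inner carbons are C7, with the chlorine atom, and C2, with the aryl group. The benzene ring and its ester group stand on none of the changing bonds, and they reach the product as they were drawn in the reactant. C1 and C5 are the two atoms that part from C3, and each of them carries two hydrogens in reactant and product alike.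

A bond's progress is the share made of its change in Wiberg bond order from end to end of the path; the energies, electronic, in the gas phase, at B3LYP-D3(BJ)/def2-SVP, count from the minimum at the reactant end of the path. This step's barrier is 57.1 kcal/mol and its reaction energy +30.1 kcal/mol. The saddle point in numbers: C1-C3 2.15 Å (bond order 0.39) and C5-C3 2.10 Å (bond order 0.42). The 333 steps of its class, computed alike, have a median of 58% for how far the two breaking bonds have come at the saddle point, and eight of ten lie between 56% and 60%; here it is 58% on the mean: this step lies inside that span. Of these steps the half with a reaction energy of +28.4 kcal/mol or under has its saddle points at a median of 57%, the other half at 58%: within a point of each other: in this class the two halves do not part; this step is of the more uphill half. Three classes computed alike, in the order of their median reaction energies, each with that median and with the median of how far the bonds have come at its saddle points: 258 steps of the kind a 1,3-dipolar cycloaddition of an azomethine ylide to an alkene: -43.0 kcal/mol, 27%; 142 steps of the kind a loss of carbon dioxide from a beta-lactone ([2+2] cycloreversion to an alkene): -14.7 kcal/mol, 59%; this step's own class, 333 steps: +28.4 kcal/mol, 58%. A next step of this step's class has 2 points to allow for around the class's median: eight of ten or more of its steps keep within that. This step's reaction energy is better taken from ωB97M-V/def2-TZVP, which on the same geometries gives +24.3 kcal/mol. At ωB97M-V/def2-TZVP the median reaction energy for this step's class would be about +24 kcal/mol in place of +28.4 kcal/mol. At ωB97M-V/def2-TZVP the median reaction energy for the 1,3-dipolar cycloaddition of an azomethine ylide to an alkene would be about -52 kcal/mol in place of -43.0 kcal/mol.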